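Each reactant here is a six-membered lactone with one double bond in the ring. Draw the chloro member, `O=[C:1]1[CH2:7][CH:9]=[C:8](Cl)[C@H:6](c2ccccc2)[O:4]1`, and go round the ring. C6 carries a phenyl group and is bonded to the ring oxygen O4. O4 is bonded to the carbonyl carbon C1, and C1 is bonded to C7, a plain methylene. C7 is bonded to C9, which bears one hydrogen and is double-bonded to C8. C8 is bonded to C6, and it carries the group that changes from member to member.

All four members run one reaction, here in its chloro form: `O=[C:1]1[CH2:7][CH:9]=[C:8](Cl)[C@H:6](c2ccccc2)[O:4]1>>O=[C:1]=[O:4].Cl/[C:8]([CH:9]=[CH2:7])=[CH:6]\c1ccccc1`. Two bonds break, C7-C1 and C6-O4. The carbonyl carbon leaves with both its oxygens as carbon dioxide, and the other four ring carbons remain as a diene with the phenyl group on one end. In that diene C8-C6 rises to a double bond, C7-C9 rises to a double bond and C9-C8 drops to a single bond, while O4-C1 rises to a double bond in the carbon dioxide.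

What differs sits on C8, the carbon bonded directly to C6, and that carbon ends up inside the diene chain. The chloro member has a halogen there. The cyclopropyl member, `O=C1CC=C(C2CC2)[C@H](c2ccccc2)O1`, has a three-membered carbon ring. The oxazol-2-yl member, `O=C1CC=C(c2ncco2)[C@H](c2ccccc2)O1`, has a five-membered ring holding nitrogen and oxygen, joined at the carbon between them. The fluoro member, `O=C1CC=C(F)[C@@H](c2ccccc2)O1`, has the second halogen. The two ring groups are attached through carbon, and the chloro and fluoro members through the halogen itself.

The forecaster pictured positive charge spread over C6, C8 and C9 as the bonds break. It reasoned that the group on C8 would act through its pull on that charge and through its conjugation with the new diene. The forecaster expected that the cyclopropyl group would lower the barrier the most, as a net donor leaning on the diene through its bent bonds. The forecaster argued that the oxazol-2-yl ring would be unfavourable as an electron-poor ring, but that its conjugation would give back a good part of that cost. The forecaster judged that both halogens would pull electrons away at C8 and that their lone pairs would be of little use there. Chlorine should hurt less than fluorine, and fluorine should give the highest barrier as the strongest puller. The forecaster reasoned that the barrier would rise from cyclopropyl through oxazol-2-yl and chloro to fluoro.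

Now for the climb itself. Unless something else is named, an energy here is an electronic energy at ωB97M-V/def2-TZVP on geometries from B3LYP-D3(BJ)/def2-SVP in the gas phase, and a barrier is counted from the reactant at its lowest located minimum. The blind forecast that the barriers would rise in the order the cyclopropyl member, the oxazol-2-yl member, the chloro member and the fluoro member does not hold: in rising order of the barrier in electronic energy above the reactant at its lowest located minimum at ωB97M-V/def2-TZVP//B3LYP-D3(BJ)/def2-SVP in the gas phase: the fluoro member, 41.0 kcal/mol, and the cyclopropyl member, 41.5 kcal/mol, about the same; the chloro member, 42.6 kcal/mol, and the oxazol-2-yl member, 42.9 kcal/mol, about the same. The four barriers span a range of 1.9 kcal/mol between the lowest and the highest value of the barrier in electronic energy above the reactant at its lowest located minimum at ωB97M-V/def2-TZVP//B3LYP-D3(BJ)/def2-SVP in the gas phase in the series.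

Now the energy of the two products against the lactone. In rising order of the reaction energy in electronic energy between the separate, relaxed molecules of the two sides at ωB97M-V/def2-TZVP//B3LYP-D3(BJ)/def2-SVP in the gas phase: the fluoro member, -2.9 kcal/mol; the chloro member, 0.6 kcal/mol; the cyclopropyl member, 2.4 kcal/mol; the oxazol-2-yl member, 5.2 kcal/mol. Does the reaction energy go along with the barrier here?

Among the four members, in three of the four pairs that differ in both, the lower barrier in electronic energy above the reactant at its lowest located minimum at ωB97M-V/def2-TZVP//B3LYP-D3(BJ)/def2-SVP in the gas phase goes with the lower reaction energy between the separate, relaxed molecules of the two sides, in the other one with the higher.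

Next comes the transition state itself. Bond orders are Wiberg bond orders in the IAO basis, at B3LYP-D3(BJ)/def2-SVP. The transition state is central in all four members. The chloro member's saddle point shows lengths of 1.72 Å for C7-C1 and 2.22 Å for C6-O4 at the transition state of the chloro member. Across the other members the optimised structures have lengths of 1.73 Å for C7-C1 and 2.25 Å for C6-O4 at the transition state of the cyclopropyl member, lengths of 1.75 Å for C7-C1 and 2.22 Å for C6-O4 at the transition state of the oxazol-2-yl member and lengths of 1.69 Å for C7-C1 and 2.21 Å for C6-O4 at the transition state of the fluoro member.

How evenly do the two bonds move? On average the two breaking bonds stand at 52% of their change in bond order at the transition state of the chloro member, with a synchronicity of 0.60 at the transition state of the chloro member. With the three-membered ring on C8, on average the two breaking bonds stand at 53% of their change in bond order at the transition state of the cyclopropyl member, alongside a synchronicity of 0.60 at the transition state of the cyclopropyl member. Turn to the oxazol-2-yl ring: on average the two breaking bonds stand at 53% of their change in bond order at the transition state of the oxazol-2-yl member, and the same structure has a synchronicity of 0.64 at the transition state of the oxazol-2-yl member. For the fluoro group, on average the two breaking bonds stand at 49% of their change in bond order at the transition state of the fluoro member, with a synchronicity of 0.55 at the transition state of the fluoro member.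

Which of the two breaking bonds has moved further? C6-O4 is further along than C7-C1 at the transition state of the chloro member, and at the transition state of the oxazol-2-yl member, C6-O4 is further along than C7-C1. C6-O4 is further along than C7-C1 at the transition state of the fluoro member, and at the transition state of the cyclopropyl member, C7-C1 is less advanced than C6-O4.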